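Look at the drawn structures with me before anything else. The reactant is `[H]/N=C/CC(C)C(N)N`, and with labels it is `[H]/[N:7]=[CH:8]/CC(C)[CH:1](N)[NH2:3]`. C1 carries two amino nitrogens, one of them N3, and the hydrogen H1. N3 bears the hydrogen H3. Next to C1 sits a carbon with a methyl group, then a methylene carbon, and then C8, which is doubly bonded to N7. The product is `[H]/N=C(\N)C(C)CCN`.

What has to happen? Two hydrogens move across. C8-H1 forms and N7-H3 forms. C1-H1 breaks and N3-H3 breaks. C1-N3 rises to a double bond, and C8-N7 drops to a single bond. The reacting atoms C1, H1, C8, N7, H3 and N3 make up a ring of six atoms at the transition state.

What would you expect from the structures alone? The forecaster pictured H1 as a hydride-like hydrogen and H3 as a proton. The forecaster reasoned that the arrival of H3 on N7 would make C8 a better acceptor for H1. It thought that the carbon-to-carbon transfer would have to pass through a tight, bent contact, while the nitrogen-to-nitrogen transfer should have an easier geometry. The forecaster concluded that N7-H3 would change before C1-H1, and that the path would therefore run in two stages over one transition state. The forecaster judged the overall change to be exothermic, and it argued that the awkward hydride shift would nevertheless keep the transition state central. For the barrier it guessed a value typical, in the forecaster's view, of a coupled but geometrically demanding double hydrogen transfer.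

Now walk along the path. Two conventions are needed. On the energies: what follows is electronic energy at B3LYP-D3(BJ)/def2-SVP in the gas phase wherever nothing else is named, with each barrier counted from the minimum at the reactant end of the path. On the bonds: by bond order is meant the Wiberg bond order in the IAO basis.

Where do the four bonds to hydrogen stand on the reactant side of the climb? Keep your eye on the two hydrogens and their old and new partners: at 26% of the stretch of the path in which the bonds change the electronic energy at B3LYP-D3(BJ)/def2-SVP in the gas phase is 27.1 kcal/mol above the minimum at the reactant end of the path, with C8-H1 at 1.73 Å (bond order 0.12), N7-H3 at 1.72 Å (0.12), C1-H1 at 1.16 Å (0.78), N3-H3 at 1.03 Å (0.80).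

Where is the top? The transition state lies at 50% of the stretch of the path in which the bonds change. The climb to it is a barrier in electronic energy above the minimum at the reactant end of the path at B3LYP-D3(BJ)/def2-SVP in the gas phase that comes to 40.5 kcal/mol. Single-point energies on the same geometries give a barrier in electronic energy above the minimum at the reactant end of the path at ωB97M-V/def2-TZVP//B3LYP-D3(BJ)/def2-SVP in the gas phase that comes to 48.0 kcal/mol. On the height of the climb, the blind forecast of 31.0 kcal/mol for the barrier in electronic energy above the minimum at the reactant end of the path at B3LYP-D3(BJ)/def2-SVP in the gas phase was 9.5 kcal/mol too low. The blind forecast that the transition state would be central holds: judged by how far the bond changes have come, the transition state is central.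

Which hydrogen is further across at the top? C1-H1 is further along than N7-H3 at the transition state. For the carbon end of the ring, C1-H1 reaches half of its change at 44% of the stretch of the path in which the bonds change. At the nitrogen end, N7-H3 reaches half of its change at 64% of that stretch. Concerning the sequence, the blind forecast that N7-H3 would change before C1-H1 along the path does not hold: along the path C1-H1 changes before N7-H3. And how do the two bonds to H3 behave relative to one another? Along the path N3-H3 and N7-H3 change together. As to the shape of the path, the blind forecast that the path would run in two stages does not hold: the path has a single stage.

Finally go to the product end and look at the same four bonds once again, now with H1 and H3 beside their new partners: at 98% of the stretch of the path in which the bonds change the electronic energy at B3LYP-D3(BJ)/def2-SVP in the gas phase is 3.2 kcal/mol above the minimum at the reactant end of the path, with C8-H1 at 1.10 Å (bond order 0.92), N7-H3 at 1.03 Å (0.82), C1-H1 at 2.13 Å (0.02), N3-H3 at 1.76 Å (0.10).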